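The forecaster could see the two drawn reactants, the drawn product and the list of bonds that change. It could see no geometry, no energy, no charge and no bond order from any calculation. The reaction is `[CH2:6]=[N+:4]=[N-:8].CC(=O)C1=CC(=O)[CH:2]=[CH:5]C1=O>>CC(=O)C1=CC(=O)[C@@H:2]2[CH2:6][N:4]=[N:8][C@@H:5]2C1=O`. For the naming of the two molecules, partner A is `[CH2:6]=[N+:4]=[N-:8]`, which bears N4, C6 and N8, and partner B is `CC(=O)C1=CC(=O)[CH:2]=[CH:5]C1=O`, which bears C2 and C5. In partner A a methylene carbon, C6, is joined to N4, and N4 is joined to the terminal nitrogen N8; as drawn, N4 carries a formal positive charge and N8 a formal negative one. In partner B a six-membered carbon ring holds two ring carbonyl groups and two ring double bonds. An acetyl group stands on one of these double bonds, and the other double bond is C2-C5. Each of C2 and C5 is attached to one of the ring carbonyl carbons. In the product, `CC(=O)C1=CC(=O)[C@@H:2]2[CH2:6][N:4]=[N:8][C@@H:5]2C1=O`, C6-C2 is a new bond and N8-C5 is a new bond, so a five-membered ring made of C2, C6, N4, N8 and C5 is fused to the six-membered ring. In the drawings C2-C5 drops to a single bond and C6-N4 drops to a single bond.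

From these structures the forecaster reasoned toward four quantities. The forecaster argued that two flanking carbonyl groups should leave the C2-C5 double bond poor in electrons. It reasoned that the carbon end of the three-atom partner would be the nucleophilic end and would bind tightly to C2. The nitrogen end was expected to trail, so that the N8-C5 distance should be the longer of the two at the transition state. The forecaster thought that the acetyl group would do little to tell C2 from C5. It reasoned further that two new sigma bonds would replace weaker pi bonds, so that the step should release energy. On that ground the transition state was expected to sit early, with both forming bonds still long. The barrier from the complex was expected to lie below that of an alkene lacking such carbonyl groups.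

The geometry of the saddle point comes next, where the reacting atoms form a ring of five atoms. For the carbon-carbon contact the optimised structure has C6-C2 measuring 2.14 Å at the transition state, and the forecast of 2.20 Å for C6-C2 is 0.06 Å longer than the calculated value and counts as a hit. The same structure shows N8-C5 measuring 2.35 Å. The forecast of 2.50 Å for N8-C5 is 0.15 Å longer than the calculated value and counts as a hit. For reference, the product minimum has C6-C2 measuring 1.54 Å at the product end of the path and N8-C5 measuring 1.52 Å.

How far the bonding has changed at these distances is a question for bond orders, and the charges are IAO charges and the bond orders are of Wiberg's kind, in the IAO basis, at B3LYP-D3(BJ)/def2-SVP. At the saddle point the analysis assigns C6-C2 with a bond order of 0.40 at the transition state and N8-C5 with a bond order of 0.26. Within the two partners it assigns C6-N4 with a bond order of 1.27, C2-C5 with a bond order of 1.45 and N4-N8 with a bond order of 2.32. Expressed as progress, C6-C2 stands at 41% of its change in bond order, and N8-C5 stands at 28% of its change in bond order. The two forming bonds have made 35% of their change in bond order on average. As to the course of the path, along the path the bonds change in one stage. On the position of the saddle point along that path, the blind forecast that the transition state would be early holds: the transition state is early.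

Charge also moves between the molecules: partner A has given up 0.21 e of charge at the transition state, and partner B has taken up 0.21 e of charge at the transition state. On the methylene carbon the analysis places -0.38 e on C6 at the reactant end of the path and -0.25 e on C6 at the transition state.

The remaining question is how high the saddle point lies. On the convention of the energies, what follows is electronic energy at ωB97M-V/def2-TZVP on geometries from B3LYP-D3(BJ)/def2-SVP in the gas phase wherever nothing else is named, with each barrier counted from the complex of the two partners. A decomposition of the climb from the separated molecules is available: the 17.9 kcal/mol of electronic energy to distort partner A, the 7.5 kcal/mol of electronic energy to distort partner B and the electronic interaction energy of -20.5 kcal/mol between them add up to the barrier of 4.9 kcal/mol in electronic energy above the separated molecules at B3LYP-D3(BJ)/def2-SVP in the gas phase. Between the two ends of the path the computed profile shows a reaction energy of -26.6 kcal/mol in electronic energy between the minima at the two ends of the path at ωB97M-V/def2-TZVP//B3LYP-D3(BJ)/def2-SVP in the gas phase. The calculation finds a 14.4 kcal/mol barrier in electronic energy above the complex of the two partners at ωB97M-V/def2-TZVP//B3LYP-D3(BJ)/def2-SVP in the gas phase. Regarding this height, the blind forecast of 9.0 kcal/mol for the barrier in electronic energy above the complex of the two partners at ωB97M-V/def2-TZVP//B3LYP-D3(BJ)/def2-SVP in the gas phase lies 5.4 kcal/mol under the calculated value.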